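Let us stand at the board, take this slowly and write the step out in full: `C[N:3]=[N+:1]=[N-:8].COC(=O)O[CH:2]=[CH2:9]>>COC(=O)O[C@H:2]1[N:8]=[N:1][N:3](C)[CH2:9]1`. The forecaster pictured the oxygen on C2 pushing density onto C9 and judged C9 to be the nucleophilic end of the double bond.

The step drawn here, read from left to right, is a 1,3-dipolar cycloaddition of an azide to an alkene.

Partner A is `C[N:3]=[N+:1]=[N-:8]`, which bears N1, N3 and N8, and partner B is `[CH2:9]=[CH:2]OC(=O)OC`, which bears C2 and C9.

Before any number, we trace what the drawing fixes. The methyl group stands on N3, and N8 is the open end of the azide chain. C2 carries the oxygen of the carbonate group, and C9 is a bare methylene end. The new bonds N3-C9 and N8-C2 close a five-membered ring through N1, and in that ring C9-C2 drops to a single bond, as does N3-N1.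

Now back to what somebody with only these structures would say. The forecaster reasoned that the methyl group would leave N3 the less electrophilic end of the azide and N8 the more electrophilic one. The forecaster judged the drawn pairing of N3 with C9 and N8 with C2 to be a mismatch. The nucleophilic C9 should still engage the most. So the forecaster expected N3-C9 to be the shorter of the two forming bonds at the saddle point, and it argued that the mismatch would keep the difference between them small. The forecaster concluded that partly formed ring bonds beside largely intact pi systems would mark a central transition state. The mismatch should also push the barrier somewhat above that of a plain alkene with methyl azide.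

Let us keep those expectations on the board and go to the optimised structure, one item at a time. The calculation locates a saddle point with a single imaginary frequency of 456i cm-1. How long are the two forming bonds there? We start at N3, where the optimised structure has an N3-C9 distance of 2.11 Å at the transition state. The forecast of 2.17 Å for N3-C9 turned out 0.06 Å too long, which counts as a hit. The other new bond comes in with an N8-C2 distance of 2.17 Å. The forecast of 2.28 Å for N8-C2 turned out 0.11 Å too long, which counts as a hit. Side by side, N3-C9 at the transition state, 2.11 Å, is shorter than N8-C2, 2.17 Å. For scale, the finished ring has an N3-C9 distance of 1.46 Å at the product end of the path and an N8-C2 distance of 1.48 Å.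

How far have the bonds come? By bond order is meant the Wiberg bond order in the IAO basis, by charge the IAO charge, at B3LYP-D3(BJ)/def2-SVP. Inside the two partners we read N3-N1 with a bond order of 1.44 at the transition state, C9-C2 with a bond order of 1.54 and N1-N8 with a bond order of 2.10. For the new bonds, N3-C9 stands at 36% of its change in bond order, and N8-C2 stands at 34% of its change in bond order. On average the two forming bonds stand at 35% of their change in bond order. On the look of the saddle point as a whole, the blind forecast that the transition state would be central does not hold: this is an early transition state. Along the path the bonds change in one stage, and along the path N3-C9 and N8-C2 change together.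

That leaves the energies, and we fix the convention for them on the board. Unless something else is named, an energy here is an electronic energy at ωB97M-V/def2-TZVP on geometries from B3LYP-D3(BJ)/def2-SVP in the gas phase and a barrier is counted from the complex of the two partners. The step as a whole comes with a reaction energy of -29.9 kcal/mol between the minima at the two ends of the path, in electronic energy at ωB97M-V/def2-TZVP//B3LYP-D3(BJ)/def2-SVP in the gas phase. How high is the saddle point? With the saddle point and the minima on both sides kept as optimised at B3LYP-D3(BJ)/def2-SVP, the barrier in electronic energy above the complex of the two partners in the gas phase comes to 19.2 kcal/mol at B3LYP-D3(BJ)/def2-SVP, 17.7 kcal/mol at B3LYP-D3(BJ)/6-31G(d), 20.4 kcal/mol at M06-2X/6-31G(d), 24.1 kcal/mol at M06-2X/def2-TZVP and 22.5 kcal/mol at ωB97M-V/def2-TZVP. The blind forecast of 22.0 kcal/mol for the barrier in electronic energy above the complex of the two partners at ωB97M-V/def2-TZVP//B3LYP-D3(BJ)/def2-SVP in the gas phase turned out 0.5 kcal/mol too low, which counts as a hit.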